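Look at the drawn structures with me. The reactant `C[C:3]1=[C:6]([NH2:9])[CH2:5]CC1=O` is a five-membered carbon ring. C3 carries a methyl group and sits next to the ring carbonyl carbon. C6 is joined to C3 by a double bond, and it carries the amino nitrogen N9. C5 is the ring methylene group on the other side of C6.

Now the product, `C[C:3]1([C-:6]=[NH2+:9])C(=O)C[CH2:5]1`. What has happened to the ring? It has four members as drawn. C6 has left it and hangs on C3 as a side arm, drawn with a negative formal charge and a double bond to N9, which is drawn with a positive formal charge.

Which bonds have to change for that? C5-C6 breaks, and C5-C3 forms. C6-C3 drops to a single bond, and C6-N9 rises to a double bond. So the methylene carbon C5 walks from C6 over to its neighbour C3. At the saddle point, C3, C5 and C6 make up a three-membered ring of reacting atoms, and the changing bond C6-N9 lies outside that ring.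

The saddle point and the minima on both sides of it were optimised at B3LYP-D3(BJ)/def2-SVP; every other level you are about to meet is a single point on those geometries.

Here are the open questions. How high is the climb for this shift of C5? What does each level make of it? And how far apart do the reaction energies lie?

Before any energy, you need the convention: what follows is electronic energy at B3LYP-D3(BJ)/def2-SVP in the gas phase wherever nothing else is named, with each barrier counted from the minimum at the reactant end of the path.

Start with the barriers, one level after another. For this shift of the methylene carbon, on the geometries optimised at B3LYP-D3(BJ)/def2-SVP, the saddle point's and those of the minima on both sides, the barrier in electronic energy above the minimum at the reactant end of the path in the gas phase comes to 91.8 kcal/mol at B3LYP-D3(BJ)/def2-SVP, 91.8 kcal/mol at B3LYP/def2-SVP, 89.5 kcal/mol at M06-2X/def2-TZVP and 88.4 kcal/mol at ωB97M-V/def2-TZVP.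

What about the energy of the ring-contracted product? At the geometry's own level you find a reaction energy of 69.8 kcal/mol in electronic energy between the minima at the two ends of the path at B3LYP-D3(BJ)/def2-SVP in the gas phase. With the dispersion term left out, the calculation has a reaction energy of 69.9 kcal/mol in electronic energy between the minima at the two ends of the path at B3LYP/def2-SVP//B3LYP-D3(BJ)/def2-SVP in the gas phase. Next in line stands a reaction energy of 67.1 kcal/mol in electronic energy between the minima at the two ends of the path at M06-2X/def2-TZVP//B3LYP-D3(BJ)/def2-SVP in the gas phase. The last of the four levels yields a reaction energy of 65.0 kcal/mol in electronic energy between the minima at the two ends of the path at ωB97M-V/def2-TZVP//B3LYP-D3(BJ)/def2-SVP in the gas phase.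

Now set each barrier against that of the geometry's own level, in the same order. What does the dispersion term do here? Taken by itself, at B3LYP-D3(BJ)/def2-SVP, in electronic energy, the D3(BJ) dispersion term moves the barrier, counted from the minimum at the reactant end of the path, by 0.0 kcal/mol, which counts as about the same. Turn then to the next level: in electronic energy in the gas phase, the change from B3LYP-D3(BJ)/def2-SVP to M06-2X/def2-TZVP//B3LYP-D3(BJ)/def2-SVP lowers the barrier, counted from the minimum at the reactant end of the path, by 2.3 kcal/mol. And for the remaining one, in electronic energy in the gas phase, the change from B3LYP-D3(BJ)/def2-SVP to ωB97M-V/def2-TZVP//B3LYP-D3(BJ)/def2-SVP lowers the barrier, counted from the minimum at the reactant end of the path, by 3.5 kcal/mol.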